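The bonds to be made and broken are read from the labels of the reaction as drawn, `OC/[CH:2]=[CH:4]/COC/[CH:7]=[CH:9]/[CH:1]=[CH2:3]>>OC[C@H:2]1[CH2:3][CH:1]=[CH:9][C@@H:7]2COC[C@@H:4]21`. The step drawn here, read from left to right, is an intramolecular Diels-Alder reaction.

Two bonds form, C3-C2 and C7-C4, and no bond breaks outright. C2-C4 drops to a single bond, as do C3-C1 and C9-C7, while C1-C9 rises to a double bond. All six changes belong to the same step and to one molecule.

The reactant is an open chain with a hydroxyl group at one end and a methylene end at the other. Its central link is an ether: a methylene group on each side of the oxygen joins C4 to C7. The diene is the run of four carbons C7, C9, C1 and C3, with double bonds between C7 and C9 and between C1 and C3, the first of these drawn trans. The dienophile is the pair C2 and C4, whose double bond is also drawn trans.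

The substituents at the reacting atoms are few. C3 carries two hydrogens, and C1 and C9 carry one each. C7 bears one hydrogen and one methylene of the ether link, and C4 bears one hydrogen and the other methylene of that link. C2 bears one hydrogen and a hydroxymethyl group, the only substituent outside the link.

The product is bicyclic. A new six-membered carbocycle runs through C2, C3, C1, C9, C7 and C4, and its one double bond lies between C1 and C9. The ether link now closes a five-membered ring that holds the oxygen and shares the new bond C7-C4 with the carbocycle. C2, C4 and C7 are drawn as stereocentres, and C3 is now a ring methylene.

B3LYP-D3(BJ)/def2-SVP for energies, geometries and harmonic frequencies alike, an ideal gas at 298.15 K and 1 atm; in this class one molecule passes through the saddle point, and barriers count from the reactant at its lowest located minimum. A Gibbs free energy of activation adds to the electronic barrier the changes in zero-point energy, thermal enthalpy and, times minus the temperature, entropy. This reaction's barrier: 23.3 kcal/mol in electronic energy, 27.2 kcal/mol in free energy; the correction is +3.9 kcal/mol. By itself the entropy term is +4.3 kcal/mol: on one molecule's way to the saddle point, translation and nearly all rotation stay as they were. In the 338 reactions counted for this class the median correction is +4.1 kcal/mol, four in five from +2.8 kcal/mol to +5.1 kcal/mol; here it lies inside that range. Among these reactions a correction of +4.1 kcal/mol brought the electronic barrier to the one in free energy, within a margin of 1.3 kcal/mol, in at least four cases in five. 23.3 kcal/mol plus 4.1 kcal/mol makes 27.4 kcal/mol; computed: 27.2 kcal/mol; the gap, 0.2 kcal/mol, lies inside the margin.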